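`FC(F)(F)[C@@H]1C[C@@H:3]2[N:6]=[N:8][C@H:1]1[CH:5]=[N:4]2`

Here are the two bonds to watch, C1-N8 and N6-C3, in the reaction as drawn: `FC(F)(F)[C@@H]1C[C@@H:3]2[N:6]=[N:8][C@H:1]1[CH:5]=[N:4]2>>FC(F)(F)[C@@H]1C[CH:3]=[N:4][CH:5]=[CH:1]1.[N:8]#[N:6]`. The step drawn here, read from left to right, is a retro-Diels-Alder loss of dinitrogen from the bicyclic adduct of an azine and an alkene. What do you have on the left? You have one molecule, `FC(F)(F)[C@@H]1C[C@H:3]2[N:4]=[CH:5][C@@H:1]1[N:8]=[N:6]2`, a bicyclic structure with C1 and C3 as its bridgeheads. Three bridges of two atoms each join them: N8 and N6 with their double bond, C5 and N4 with theirs, and a pair of saturated carbons. What does that pair carry? The carbon bonded to C1 bears the trifluoromethyl group and a hydrogen, and the carbon bonded to C3 is a methylene. C1, C3 and C5 each carry one hydrogen. And on the right? You have two molecules: `[N:8]#[N:6]`, and `FC(F)(F)[C@H]1[CH:1]=[CH:5][N:4]=[CH:3]C1`, a six-membered ring with one nitrogen in it. That ring runs from C3 through N4, C5 and C1 to the two saturated carbons. Now take the changes bond by bond. No pair of atoms that stood apart in the reactant gets joined. C1-N8 breaks, and N6-C3 breaks. N8-N6 rises to a triple bond. C3-N4 rises to a double bond, N4-C5 drops to a single bond, and C1-C5 rises to a double bond. The comparison is of electronic energies in the gas phase; reaction energies are differences between the separate, relaxed molecules of the two sides; one set of geometries, optimised at B3LYP-D3(BJ)/def2-SVP, serves both levels. For this step the calculation gives a reaction energy of -32.7 kcal/mol at B3LYP-D3(BJ)/def2-SVP and of -36.0 kcal/mol at ωB97M-V/def2-TZVP; that is a shift of -3.3 kcal/mol. Over 538 counted steps of this class, the median shift is -3.1 kcal/mol, with eight of ten between -3.6 kcal/mol and -2.4 kcal/mol; this step, one of those counted, lies inside that span. On a further step of the class, take 3.1 kcal/mol off its reaction energy at B3LYP-D3(BJ)/def2-SVP to estimate the one at ωB97M-V/def2-TZVP, give or take 0.7 kcal/mol (how far that span reaches from its median); that margin is on the change of level alone. For this step the rule yields -32.7 kcal/mol less 3.1 kcal/mol, that is -35.8 kcal/mol; the calculation at ωB97M-V/def2-TZVP has -36.0 kcal/mol, a gap of 0.2 kcal/mol, inside the margin.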